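`c1ccc([C:3]#[N+:1][N-:5][C:7](c2cccnc2)=[O:4])cc1`

A phenyl group sits on C3 and a pyridine ring on C7 in `c1ccc([C:3]#[N+:1][N-:5][C:7](c2cccnc2)=[O:4])cc1>>c1ccc(-[c:3]2[o:4][c:7](-c3cccnc3)[n:5][n:1]2)cc1`, the pyridine bound through a ring carbon that stands one carbon away from its nitrogen. As drawn, from left to right, this step is a ring closure of an N-acyl nitrile imine to a 1,3,4-oxadiazole. The reactant is a neutral molecule whose reacting atoms form an open chain, C3, N1, N5, C7, O4. C3 is triply bonded to N1, which carries a formal positive charge; N5, next along, carries a formal negative charge and is singly bonded to both N1 and C7. C7 is a carbonyl carbon, with O4 as its oxygen and the pyridine ring as its third neighbour, while C3 has two neighbours, N1 and the phenyl group. The two ends of this chain, C3 and O4, are the atoms that join: C3-O4 forms as the one new bond of the step. The product is a five-membered ring that carries no formal charges, with O4 between C3 and C7 and with N1 and N5 adjacent. In a drawing with localised bonds, C3-N1 is a double bond in the product, C7-O4 drops to a single bond, and N5-C7 rises to a double bond. Barriers are told in electronic energy, at B3LYP-D3(BJ)/def2-SVP; as its zero a barrier has the reactant at its lowest located minimum; nothing was optimised in a solvent model: the gas-phase geometries are kept, and the energy in such a model is computed on them as they are. From the gas phase to a conductor-like polarizable continuum model of acetonitrile this step's barrier goes from 6.5 kcal/mol to 8.3 kcal/mol, a shift of +1.8 kcal/mol with the change of medium. Looking at all 134 counted steps of this class, the shifts centre on a median of +1.5 kcal/mol, with eight of ten inside +0.6 kcal/mol to +1.9 kcal/mol; this step, itself counted, lies within that span. If a further step of this class is in question, add 1.5 kcal/mol to the value in the gas phase, and the result estimates that step's barrier in the conductor-like model of acetonitrile; the margin that goes with the estimate is 0.9 kcal/mol (so far does the span reach from its median); the margin tells how well the one medium's barrier can stand in for the other's, nothing on the continuum model's accuracy; more than half of the median shift is margin here (0.9 kcal/mol of 1.5 kcal/mol): the direction carries to a further step, the size much less so. On the present step 6.5 kcal/mol plus 1.5 kcal/mol comes out at 8.0 kcal/mol, while the conductor-like model of acetonitrile gives 8.3 kcal/mol, and that leaves 0.3 kcal/mol, inside the margin; had nothing been added, 1.8 kcal/mol would lie between the two.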